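`[Pd+:6](<-[P:1](C)(C)C)(<-[P:5](C)(C)C)[CH2:4][CH2:3]c1c(F)cc(cc1)-c1nc(C(=O)OCc2ccccc2)co1`

The benzene ring with its fluorine, the oxazole ring attached across that ring from the alkyl chain, and the benzyl ester on the oxazole stay untouched on both sides of the step, and P1 and P5 remain on Pd6 throughout: `[Pd+:6](<-[P:1](C)(C)C)(<-[P:5](C)(C)C)[CH2:4][CH2:3]c1c(F)cc(cc1)-c1nc(C(=O)OCc2ccccc2)co1>>[PdH+:6]<-1(<-[P:1](C)(C)C)(<-[P:5](C)(C)C)<-[CH:3](c2c(cc(-c3occ(n3)C(OCc3ccccc3)=O)cc2)F)=[CH2:4]1`. What happens here is the loss of a beta hydrogen from a cationic palladium alkyl to the metal. The drawing sets out the atoms in play. In the starting structure, Pd6 holds C4, a methylene carbon, and C4 is bonded to C3, which carries H3, another hydrogen and the aryl ring. In the end structure, C4 and C3 are joined by a double bond, C3 keeps the aryl ring and its remaining hydrogen, and the former H3 sits on Pd6. Arrows mark atoms through which ligands lend electrons to the metal, and neighbouring carbons with arrows are held side-on as one unit. The energies and coordinates were taken from the neural network potential OrbMol v2. The ligands of Pd6 at the start include two trimethylphosphine ligands. The fluorine stands on the ring carbon next to the one that carries C3, and the ester sits on the oxazole carbon next to the ring nitrogen. By the drawing, Pd6-H3 forms, and C3-H3 breaks; C3 joins Pd6 as part of the bound alkene.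

Several matters stay open in the drawing. Is H3 already in touch with the metal before it leaves C3? The drawing omits it, but at the start H3 and C3 are already held by Pd6, an agostic contact. Which atoms stand across the metal from the moving ones, and do the ligands change places? On Pd6, C4 lies opposite P5 at the start and the former H3 opposite P1 at the end, and no rearranged form was computed. What is the charge of the whole complex, and does a partner ion accompany it? The system carries a single positive charge, with no counterion.

The distances give the shape at the three points. The hydrogen in transit comes first. C3-H3 passes from 1.17 Å at the outset to 1.69 Å at the top, and at the top Pd6-H3 is 1.59 Å, at the finish 1.56 Å. The carbon chain on the metal comes next. At the outset Pd6-C3 is 2.37 Å, at the top 2.29 Å, and at the outset Pd6-C4 is 2.02 Å, at the top 2.15 Å, at the finish 2.32 Å. C4-C3 passes from 1.51 Å at the outset to 1.41 Å at the top and to 1.36 Å at the finish. The phosphorus atoms complete the set around the metal. At the top Pd6-P1 stands at 2.34 Å; it is 2.25 Å at the outset and 2.39 Å at the finish, and at the outset Pd6-P5 is 2.37 Å, at the top 2.30 Å, at the finish 2.26 Å.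

The energies rest on a further layer of treatment. OrbMol v2 approximates ωB97M-V/def2-TZVPD, and a small network trained at that level on like steps corrected its electronic energies. What do these electronic energies leave aside? Electronic energies hold no zero-point energy, while a hydrogen moves in this step. Numbers mean gas-phase electronic energy, measured from the first minimum. The step requires a climb of 5.6 kcal/mol to the saddle point. A single initial conformer underlies the barrier. The second minimum sits 3.7 kcal/mol above the first. How far can these barriers be trusted? One barrier of the step, forward or back, lies near the method's error.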